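`CC(=O)[CH2:3][C@H:4](c1ccccc1)[O:7][C:6](C)=[O:5]`

Take the bonds that have to be made and broken, H3-O5, H3-C3 and C4-O7, and read them off the reaction as drawn: `CC(=O)[CH2:3][C@H:4](c1ccccc1)[O:7][C:6](C)=[O:5]>>CC(=O)/[CH:3]=[CH:4]/c1ccccc1.C[C:6](=[O:7])[OH:5]`. As drawn, from left to right, this step is an ester pyrolysis (syn elimination of an acid from a carboxylic or carbonic ester).

What do you have on the reactant side? The molecule `CC(=O)[CH2:3][C@@H:4]([O:7][C:6](C)=[O:5])c1ccccc1` is a ketone and an ester in one chain. C3 is a methylene carbon: it bears the acetyl group, H3 and another hydrogen, and it is bonded to C4. C4 is a stereocentre: it bears the phenyl ring, one hydrogen and O7. O7 is the singly bonded oxygen of the acetate ester and links C4 to the carbonyl carbon C6. C6 carries a methyl group and the carbonyl oxygen O5.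

Where does H3 go? It goes to O5, in the same molecule: H3-C3 breaks and H3-O5 forms. What happens at C4? C4-O7 breaks, and the chain and the acetate part come apart. And the bonds that stay? C3-C4 rises to a double bond. At the other end, O7-C6 rises to a double bond and C6-O5 drops to a single bond, so the two oxygens on C6 exchange their roles. At the saddle point, C3, C4, O7, C6, O5 and H3 form a ring of six atoms, and the ketone's carbonyl group is s-cis to the forming C3-C4 double bond.

What comes out? You get two molecules: the enone `CC(=O)/[CH:3]=[CH:4]/c1ccccc1`, with its acetyl group and phenyl ring drawn trans across the new double bond, and acetic acid, `C[C:6](=[O:7])[OH:5]`, whose hydroxyl group is O5 with the former H3.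

Electronic energies in the gas phase, barriers from the reactant at its lowest located minimum; both levels on geometries from B3LYP-D3(BJ)/def2-SVP. 42.7 kcal/mol at M06-2X/def2-TZVP, 40.4 kcal/mol at ωB97M-V/def2-TZVP: this step's barrier moves by -2.3 kcal/mol between the two. That move has a median of -2.4 kcal/mol in its class (95 steps computed alike) and runs from -2.8 kcal/mol to -1.7 kcal/mol in eight of ten: this step lies inside that span. What to allow for on a next step of this class computed alike: 0.7 kcal/mol around the barrier at M06-2X/def2-TZVP with the class's median added, as in eight of ten or more of these steps. On this step itself 42.7 kcal/mol with the median added gives 40.3 kcal/mol, 0.1 kcal/mol from the 40.4 kcal/mol at ωB97M-V/def2-TZVP: within that allowance; taken as it is, the barrier at M06-2X/def2-TZVP misses that at ωB97M-V/def2-TZVP by 2.3 kcal/mol; this step is one of the 95 steps counted.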